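A: What happens along the path in this reaction: `CC[C:1]1=[CH:6][C@:11]2(C)[N:2]=[N:4][C@H:8]1[N:5]=[N:3]2>>CC[c:1]1[cH:8][n:4][n:2][c:11](C)[cH:6]1.[N:5]#[N:3]`?

B: Let us begin with the groups on and around the reacting atoms. C11 is a bridgehead carbon and carries a methyl group. C8, the other bridgehead, carries one hydrogen. The ethyl group stands on C1, the neighbour of C8, and C6, the neighbour of C11, carries one hydrogen. Three bridges of two atoms each join C11 to C8: C6 and C1 with a carbon-carbon double bond between them, N2 and N4 with a nitrogen-nitrogen double bond, and N3 and N5 with another. Any two of the bridges close a six-membered ring.

As drawn, from left to right, this step is a retro-Diels-Alder loss of dinitrogen from the bicyclic adduct of an azine and an alkyne.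

The bonds drawn as breaking are C11-N3 and N5-C8, two in all, so N3 and N5 leave the molecule as a pair. The atoms C1, C6, C11, N2, N4 and C8 stay behind as one ring, in which C8 lies between C1 and N4, and C11 lies between C6 and N2. The methyl group stays on C11 and the ethyl group on C1. Drawn on its own, `CCc1cnnc(C)c1` is a six-membered ring with those two groups, and `N#N` is dinitrogen.

Now we can walk along the path, with two conventions in hand. Unless something else is named, an energy here is an electronic energy at B3LYP-D3(BJ)/def2-SVP in the gas phase, and a barrier is counted from the minimum at the reactant end of the path. By bond order is meant the Wiberg bond order in the IAO basis, by charge the IAO charge.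

For C11-N3 and N5-C8, 2% into the stretch of the path in which the bonds change, the electronic energy at B3LYP-D3(BJ)/def2-SVP in the gas phase stands at 0.4 kcal/mol above the minimum at the reactant end of the path; C11-N3 is 1.58 Å long (bond order 0.83), N5-C8 is 1.57 Å long (0.86).

Where does the transition state lie on this path? The transition state comes at 14% of the stretch of the path in which the bonds change. The climb to it comes out as a barrier of 1.2 kcal/mol in electronic energy above the minimum at the reactant end of the path at B3LYP-D3(BJ)/def2-SVP in the gas phase. Beside it stands a barrier of 2.1 kcal/mol in electronic energy above the minimum at the reactant end of the path at ωB97M-V/def2-TZVP//B3LYP-D3(BJ)/def2-SVP in the gas phase.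

How far have the two breaking bonds got at the transition state? The two breaking bonds have made 22% of their change in bond order at the transition state, on average: by that measure (under 40% early, over 60% late) it is early; where it lies on the way, in per cent of the stretch, is another measure.

Which of C11-N3 and N5-C8 has come further at that point? C11-N3 and N5-C8 are about equally far along at the transition state.

And over the whole stretch, do these two bonds change together or one after the other? Along the path C11-N3 and N5-C8 change together.

At what point is each of them half changed? C11-N3 is half changed at 32% of the stretch of the path in which the bonds change, and N5-C8 is half changed at 34% of that stretch. Along the path the bonds change in one stage.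

Turn once more to C11-N3 and N5-C8, where 95% into the stretch of the path in which the bonds change, the electronic energy at B3LYP-D3(BJ)/def2-SVP in the gas phase stands at 42.0 kcal/mol below the minimum at the reactant end of the path; C11-N3 is 2.40 Å long (bond order 0.05), N5-C8 is 2.42 Å long (0.06).

At 95% of that stretch the path is not yet at its end: the energy there lies 20.1 kcal/mol above the minimum at the product end of the path. The step as a whole has a -62.1 kcal/mol reaction energy in electronic energy between the minima at the two ends of the path at B3LYP-D3(BJ)/def2-SVP in the gas phase.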